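The forecaster had before it the drawn structures, the list of bonds that change, the method and the medium, and nothing numerical from the calculation. The reactant is `C=CNC(C)(C)C(C)O`, written with labels as `C=[CH:4][NH:1][C:8](C)(C)[CH:7](C)O`. It falls apart into `C=[C-:4][NH+:1]=[C:8](C)C` and `C[CH2:7]O`. As drawn, C8-C7 breaks, C4-H4 breaks and C7-H4 forms, so H4 leaves the vinylic carbon C4 and ends on the carbon that bears the hydroxyl group. The nitrogen-containing product is drawn with a formal negative charge on C4 and a formal positive charge on N1.

From these drawings the forecaster reasoned that the hydrogen would have to travel within a cramped cyclic array of atoms, and it thought that this arrangement should carry a cost of its own. The forecaster argued that the charge-separated product would have no means of relieving its charges. It expected the fragmentation to be strongly endothermic in the absence of a surrounding medium. The forecaster judged that the two methyl groups on C8 and the hydroxyl group on C7 could not compensate for this. Because the step was expected to be so unfavourable, the forecaster concluded that the transition state should be late. The carbon-carbon bond was expected to be largely broken there, and the bond from C4 to H4 should be substantially stretched. The barrier, the forecaster reasoned, should be the reaction energy with the cost of the cramped transfer on top.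

The geometry comes before any energy. The optimised minimum has C8-C7 at 1.56 Å at the reactant end of the path, and the saddle point has C8-C7 at 2.57 Å at the transition state. On this separation, the forecast of 2.25 Å for C8-C7 is 0.32 Å shorter than the calculated value. For the hydrogen's original bond the starting structure shows C4-H4 at 1.09 Å at the reactant end of the path, and the computed saddle point shows C4-H4 at 1.37 Å at the transition state. The forecast of 1.48 Å for C4-H4 is 0.11 Å longer than the calculated value and counts as a hit. The new bond to hydrogen appears with C7-H4 at 1.41 Å, and the path ends with C7-H4 at 1.11 Å at the product end of the path. The saddle point carries a single imaginary frequency of 1459i cm-1. Within that mode, C7-H4 makes up 55% of the stretching of the three forming and breaking bonds in the imaginary mode, C4-H4 makes up 45% of the stretching of the three forming and breaking bonds in the imaginary mode, and C8-C7 makes up 0% of the stretching of the three forming and breaking bonds in the imaginary mode.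

How far each bond has come is a matter of bond orders, and here bond orders are Wiberg bond orders in the IAO basis and charges are IAO charges, at B3LYP-D3(BJ)/def2-SVP. In these terms C8-C7 stands at 73% of its change in bond order at the transition state, while C4-H4 stands at 48% of its change in bond order and C7-H4 stands at 48% of its change in bond order. The bond between C8 and N1 shows a bond order of 1.36 for C8-N1. Over the set, on average the three forming and breaking bonds stand at 56% of their change in bond order, and the analysis assigns a synchronicity of 0.85 at the transition state. Concerning the place of the saddle point along the path, the blind forecast that the transition state would be late does not hold: the transition state is central.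

The energies remain. The convention is as follows: unless something else is named, an energy here is an electronic energy at ωB97M-V/def2-TZVP on geometries from B3LYP-D3(BJ)/def2-SVP in the gas phase, and a barrier is counted from the minimum at the reactant end of the path. Between its two ends the step has a 59.7 kcal/mol reaction energy in electronic energy between the minima at the two ends of the path at ωB97M-V/def2-TZVP//B3LYP-D3(BJ)/def2-SVP in the gas phase. The calculation finds a barrier of 90.8 kcal/mol in electronic energy above the minimum at the reactant end of the path at ωB97M-V/def2-TZVP//B3LYP-D3(BJ)/def2-SVP in the gas phase. As to the height of the climb, the blind forecast of 78.0 kcal/mol for the barrier in electronic energy above the minimum at the reactant end of the path at ωB97M-V/def2-TZVP//B3LYP-D3(BJ)/def2-SVP in the gas phase lies 12.8 kcal/mol under the calculated value.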